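Take a look at this step with me: `COC(=O)c1ccc([C:2]2=[CH:8][CH2:9][CH:10]=[CH:7][CH2:3]2)cc1>>COC(=O)c1ccc(-[c:2]2[cH:8][cH:9][cH:10][cH:7][cH:3]2)cc1.[H][H]`.

What came to mind on seeing it? The forecaster pictured both hydrogens leaving in one cyclic motion, with the ring turning into an arene as they went.

The step drawn here, read from left to right, is a loss of dihydrogen from a cyclohexa-1,4-diene to an arene.

Read the drawing with me. The six-membered ring has two carbons with two hydrogens each, C3 and C9, opposite each other. Between them lie the double bonds C8-C2 and C7-C10. The aryl group sits on C2, and it carries an ester group in the para position. In this step C3-H3 and H9-C9 break, and H9-H3 forms.

How would the atoms move? The forecaster reasoned that both carbon-hydrogen bonds would stretch in step, and that the two hydrogens would approach each other.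

What about the barrier? The gain from forming the arene was thought to pay for only part of the cost. The forecaster argued that the hydrogens would have to bend toward each other while still bound to carbon. It reasoned that the incipient hydrogen-hydrogen bond and the first delocalization in the ring would repay that cost only in part. The aryl group on C2 should ease the climb slightly, since it would be conjugated with the C8-C2 double bond. The ester group was thought to be too remote to act on the breaking bonds.

And the geometry? Each carbon-hydrogen bond should be stretched beyond a normal length and should still be interacting. The hydrogen-hydrogen distance should be longer than in free dihydrogen, and it should already count as a real bond. With a symmetric motion and bonds part made, the transition state should be central.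

Now to the calculation, one item at a time. Start with the bond at C3. In the calculation you begin from a C3-H3 distance of 1.11 Å at the reactant end of the path and arrive at a C3-H3 distance of 1.50 Å at the transition state. The forecast of 1.48 Å for C3-H3 was 0.02 Å too short, which counts as a hit. At C9 you find an H9-C9 distance of 1.11 Å at the reactant end of the path and an H9-C9 distance of 1.50 Å at the transition state. H9-C9 at the transition state, 1.50 Å, and C3-H3, 1.50 Å, are about the same.

And the new bond? The optimised saddle point has an H9-H3 distance of 1.03 Å at the transition state. The forecast of 0.95 Å for H9-H3 was 0.08 Å too short, which counts as a hit. The path ends with an H9-H3 distance of 0.76 Å at the product end of the path.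

Next come the bond orders, and you need to know what they mean here: the bond orders are of Wiberg's kind, in the IAO basis and the charges are IAO charges, at B3LYP-D3(BJ)/def2-SVP. The saddle point shows a bond order of 0.46 for H9-C9 at the transition state and a bond order of 0.47 for C3-H3, along with a bond order of 0.42 for H9-H3. In the ring you read a bond order of 1.62 for C8-C2 and a bond order of 1.70 for C7-C10 on the two drawn double bonds. The bonds to C9 have a bond order of 1.20 for C9-C8 and a bond order of 1.19 for C9-C10, and those to C3 have a bond order of 1.15 for C2-C3 and a bond order of 1.20 for C3-C7.

What does that come to as progress? H9-C9 has made 51% of its change in bond order, and C3-H3 has made 50% of its change in bond order. H9-H3 has made 42% of its change in bond order. On average the three forming and breaking bonds stand at 48% of their change in bond order. The blind forecast that the transition state would be central holds: this is a central transition state. The path runs in one stage. Along the path H9-C9 and C3-H3 change together.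

Now the charges at one of the two sites. The path starts with 0.13 e on H3 at the reactant end of the path and reaches 0.03 e on H3 at the transition state. At the other end of that bond you have -0.25 e on C3 at the reactant end of the path and -0.16 e on C3 at the transition state.

Energies come last. The level is B3LYP-D3(BJ)/def2-TZVP//B3LYP-D3(BJ)/def2-SVP in the gas phase and the energies are given in free energy (low modes after Grimme, 1 atm), unless something else is named; a barrier is counted from the reactant at its lowest located minimum. For the step as a whole you get a -17.5 kcal/mol reaction energy in free energy (low modes after Grimme, 1 atm) between the separate, relaxed molecules of the two sides at B3LYP-D3(BJ)/def2-TZVP//B3LYP-D3(BJ)/def2-SVP in the gas phase. How high is the climb on the way? The calculation gives a barrier in free energy (low modes after Grimme, 1 atm) above the reactant at its lowest located minimum at B3LYP-D3(BJ)/def2-TZVP//B3LYP-D3(BJ)/def2-SVP in the gas phase that comes to 42.3 kcal/mol. The blind forecast of 41.0 kcal/mol for the barrier in free energy (low modes after Grimme, 1 atm) above the reactant at its lowest located minimum at B3LYP-D3(BJ)/def2-TZVP//B3LYP-D3(BJ)/def2-SVP in the gas phase was 1.3 kcal/mol too low, which counts as a hit.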